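How high is the barrier of this step, when one saddle point seems to carry so many different numbers?

Let us begin with what the drawing itself tells us: `C[S:7]Cc1cccc(F)c1.C=C[CH2:6][Cl:1]>>C=C[CH2:6][S@+:7](C)Cc1cccc(F)c1.[Cl-:1]`. On the left, S7 carries a methyl group and a benzyl group, and the ring of that benzyl group has a fluorine in the meta position. C6 is a methylene carbon bonded to a vinyl group and to Cl1. On the right, S7 bears a formal positive charge and Cl1 stands alone as chloride. So the S7-C6 bond forms and the C6-Cl1 bond breaks. As drawn, from left to right, this step is a bimolecular alkylation of a sulfide by an alkyl halide to a sulfonium salt.

Before any calculation, what would someone looking only at these structures expect? The forecaster expected S7 to attack C6 from the side opposite Cl1. The forecaster reasoned that the vinyl group next to C6 would ease that attack. It thought that the fluorine and the benzyl group would have small effects on the sulfur. The forecaster judged chloride to be a moderate leaving group. For the end of the step, the forecaster reasoned that making separated ions from neutral molecules would cost energy. It expected the polar medium to repay only part of that cost, which would leave the products above the reactants.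

Now we need a fixed reference for the calculation. Here is the one we start from: the level is ωB97M-V/def2-TZVP//B3LYP-D3(BJ)/ma-def2-SVP (with p functions on hydrogen) in a conductor-like polarizable continuum model of acetonitrile and the energies are given in electronic energy, unless something else is named; a barrier is counted from the separated molecules; the geometries were optimised in that medium too. On this reference, the calculation finds a barrier in electronic energy above the separated molecules at ωB97M-V/def2-TZVP//B3LYP-D3(BJ)/ma-def2-SVP (with p functions on hydrogen) in a conductor-like polarizable continuum model of acetonitrile that comes to 18.9 kcal/mol. The blind forecast of 22.0 kcal/mol for the barrier in electronic energy above the separated molecules at ωB97M-V/def2-TZVP//B3LYP-D3(BJ)/ma-def2-SVP (with p functions on hydrogen) in a conductor-like polarizable continuum model of acetonitrile came out 3.1 kcal/mol too high.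

That is the bare electronic energy, and we can now go through the other kinds of energy one at a time. Bringing in the zero-point energy, we reach a barrier in electronic energy with zero-point energy above the separated molecules at ωB97M-V/def2-TZVP//B3LYP-D3(BJ)/ma-def2-SVP (with p functions on hydrogen) in a conductor-like polarizable continuum model of acetonitrile that comes to 18.9 kcal/mol. The enthalpy of activation is the difference in enthalpy between the saddle point and the separated molecules. Its value for this step is a barrier in enthalpy above the separated molecules at ωB97M-V/def2-TZVP//B3LYP-D3(BJ)/ma-def2-SVP (with p functions on hydrogen) in a conductor-like polarizable continuum model of acetonitrile that comes to 19.2 kcal/mol. Free energy is the next kind, and here we meet a barrier in free energy (harmonic, 1 atm) above the separated molecules at ωB97M-V/def2-TZVP//B3LYP-D3(BJ)/ma-def2-SVP (with p functions on hydrogen) in a conductor-like polarizable continuum model of acetonitrile that comes to 29.7 kcal/mol. The step from the bare energy can also be stated as a shift. Going from electronic energy to free energy (harmonic, 1 atm) at B3LYP-D3(BJ)/ma-def2-SVP (with p functions on hydrogen) in a conductor-like polarizable continuum model of acetonitrile raises the barrier, counted from the separated molecules, by 10.8 kcal/mol. The low modes come next, and treating them after Grimme brings us to a barrier in free energy (low modes after Grimme, 1 atm) above the separated molecules at ωB97M-V/def2-TZVP//B3LYP-D3(BJ)/ma-def2-SVP (with p functions on hydrogen) in a conductor-like polarizable continuum model of acetonitrile that comes to 31.3 kcal/mol. The standard state is the last choice of this kind. Changing it in the harmonic treatment gives a barrier in free energy (harmonic, 1 M) above the separated molecules at ωB97M-V/def2-TZVP//B3LYP-D3(BJ)/ma-def2-SVP (with p functions on hydrogen) in a conductor-like polarizable continuum model of acetonitrile that comes to 27.8 kcal/mol. The same change with the low modes after Grimme gives a barrier in free energy (low modes after Grimme, 1 M) above the separated molecules at ωB97M-V/def2-TZVP//B3LYP-D3(BJ)/ma-def2-SVP (with p functions on hydrogen) in a conductor-like polarizable continuum model of acetonitrile that comes to 29.4 kcal/mol.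

Now hold the geometries where they are and vary the level of theory. The barrier in electronic energy above the separated molecules in a conductor-like polarizable continuum model of acetonitrile, always with the saddle point and the minima on both sides as optimised at B3LYP-D3(BJ)/ma-def2-SVP (with p functions on hydrogen), comes to 7.4 kcal/mol at B3LYP-D3(BJ)/ma-def2-SVP (with p functions on hydrogen), 10.5 kcal/mol at B3LYP-D3(BJ)/def2-TZVP, 18.4 kcal/mol at ωB97X-D/def2-TZVP and 18.9 kcal/mol at ωB97M-V/def2-TZVP.

The medium is the last thing to vary. Going from the gas phase to a conductor-like polarizable continuum model of acetonitrile at B3LYP-D3(BJ)/ma-def2-SVP (with p functions on hydrogen), both on the geometries optimised in a conductor-like polarizable continuum model of acetonitrile, in electronic energy, lowers the barrier, counted from the separated molecules, by 12.0 kcal/mol. With a second continuum, going from the gas phase to a conductor-like polarizable continuum model of dichloromethane at B3LYP-D3(BJ)/ma-def2-SVP (with p functions on hydrogen), both on the geometries optimised in a conductor-like polarizable continuum model of acetonitrile, in electronic energy, lowers the barrier, counted from the separated molecules, by 10.5 kcal/mol. With a third, going from the gas phase to a conductor-like polarizable continuum model of water at B3LYP-D3(BJ)/ma-def2-SVP (with p functions on hydrogen), both on the geometries optimised in a conductor-like polarizable continuum model of acetonitrile, in electronic energy, lowers the barrier, counted from the separated molecules, by 12.2 kcal/mol.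

That leaves the place where the step leads. The step ends with a reaction energy in electronic energy between the minima at the two ends of the path at ωB97M-V/def2-TZVP//B3LYP-D3(BJ)/ma-def2-SVP (with p functions on hydrogen) in a conductor-like polarizable continuum model of acetonitrile that comes to -5.3 kcal/mol. The same path carries a reaction energy in electronic energy between the minima at the two ends of the path at B3LYP-D3(BJ)/ma-def2-SVP (with p functions on hydrogen) in a conductor-like polarizable continuum model of acetonitrile that comes to -9.1 kcal/mol. The step also has a reaction energy in electronic energy between the separate, relaxed molecules of the two sides at ωB97M-V/def2-TZVP//B3LYP-D3(BJ)/ma-def2-SVP (with p functions on hydrogen) in a conductor-like polarizable continuum model of acetonitrile that comes to 0.2 kcal/mol. The blind forecast of 8.0 kcal/mol for the reaction energy in electronic energy between the separate, relaxed molecules of the two sides at ωB97M-V/def2-TZVP//B3LYP-D3(BJ)/ma-def2-SVP (with p functions on hydrogen) in a conductor-like polarizable continuum model of acetonitrile came out 7.8 kcal/mol too high.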